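As drawn in `CS(=O)(=O)/[CH:5]=[CH:2]/COC/[CH:9]=[CH:8]/[CH:3]=[CH2:1]>>CS(=O)(=O)[C@@H:5]1[CH2:1][CH:3]=[CH:8][C@@H:9]2COC[C@H:2]21`, a methylsulfonyl group sits on C5, and an ether link runs from its neighbour C2 through a methylene, an oxygen and a second methylene to C9. The step drawn here, read from left to right, is an intramolecular Diels-Alder reaction. The reactant is one open chain with no ring in it. C5 and C2 share a double bond, and each of them holds one hydrogen. C9 opens the diene: it is doubly bonded to C8, C8 is singly bonded to C3, and C3 is doubly bonded to C1, a terminal methylene carbon. The product is a single molecule with the same atoms, now with two rings. One is a six-membered all-carbon ring made of C5, C1, C3, C8, C9 and C2, and the other is a five-membered ring that holds the ether oxygen and shares the C9-C2 edge with it. The new bonds are C1-C5 and C9-C2. C1-C3, C8-C9 and C5-C2 each drop to a single bond, and C3-C8 rises to a double bond. No connection between atoms is gone. On the product side C1 is a methylene, while C5, C9 and C2 each hold one hydrogen and are stereocentres as drawn. The geometries come from B3LYP-D3(BJ)/def2-SVP and stay the same at both levels; a reaction energy is the difference between the reactant and the product, each at its lowest located minimum; the energies are electronic, in the gas phase. The reaction energy of this step is -28.9 kcal/mol at B3LYP/def2-SVP, -36.7 kcal/mol at B3LYP-D3(BJ)/def2-SVP; the shift is -7.8 kcal/mol. For this class (360 counted steps), shifts run from -7.7 kcal/mol to -2.5 kcal/mol in eight cases of ten, with a median of -5.7 kcal/mol; this step is among those counted and lies under that span. For a further step in this class, its reaction energy at B3LYP/def2-SVP less 5.7 kcal/mol stands for the one at B3LYP-D3(BJ)/def2-SVP; 3.2 kcal/mol is the margin, that span's farthest reach from its median; that margin is on the change of level alone. Applied to this step, the rule turns -28.9 kcal/mol into -34.6 kcal/mol (less 5.7 kcal/mol), where B3LYP-D3(BJ)/def2-SVP gives -36.7 kcal/mol, a gap of 2.1 kcal/mol, inside the margin; since the margin is the span's longer side, a step beyond the end nearer the median can still lie inside it.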